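The problem: an amide and a methyl-substituted cyclopropanol combine into one open-chain molecule, `C[C:2](N)=[O:8].C[C:5]1([OH:7])C[CH2:4]1>>C[C:2](N)([OH:8])[CH2:4]C[C:5](C)=[O:7]`. How high is the barrier, and which of the two forming bonds, H7-O8 or C4-C2, is further along at the transition state?

The energies are electronic energies at B3LYP-D3/TZVP in the gas phase, each side as the set optimised it, each molecule on its own: the energies and the saddle point come from the RGD1 data set, which assigned the saddle point to this reaction with a trained classifier and reports no path followed from it at a DFT level. Ours are the bond orders (Wiberg, IAO basis) and the IAO charges, at B3LYP-D3(BJ)/def2-SVP on the set's geometries.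

Which bonds change? In the reactants H7 sits on O7, and C5 and C4 are neighbours in a three-membered ring. In the product the former H7 sits on O8, the ring is open, and C4 is bonded to C2. So C4-C2 forms, H7-O8 forms, C5-C4 breaks and O7-H7 breaks. C5-O7 rises to a double bond, and C2-O8 drops to a single bond.

What kind of transition state? The reacting atoms H7, O7, C5, C4, C2 and O8 form a ring of six atoms.

How high should the barrier be? The forecaster reasoned that breaking a carbon-carbon bond with no catalyst would be costly. It thought the amide carbon would be a poor target for C4. The forecaster argued that the basic amide oxygen should ease the proton transfer.

What would the geometry be? The forecaster reasoned that an unreactive amide should make the transition state late in C4-C2. It expected a contact close to what such cyclic transition states usually show. The forecaster thought O8 would need the proton before C4 could attack, so it expected O7-H7 to be clearly stretched.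

For the height, the calculation gives a barrier of 37.3 kcal/mol above the separate reactants. The blind forecast of 41.0 kcal/mol for the barrier was 3.7 kcal/mol too high. The two sides differ by a reaction energy that comes to -19.9 kcal/mol. The way back has a 57.2 kcal/mol reverse barrier above the product.

How do the four distances stand? The optimised saddle point has 2.45 Å for C4-C2 and 1.08 Å for H7-O8 and 1.98 Å for C5-C4 and 1.39 Å for O7-H7 at the transition state. On the carbon-carbon contact, the forecast of 2.05 Å for C4-C2 was 0.40 Å too short. As for the proton, the forecast of 1.30 Å for O7-H7 was 0.09 Å too short, which counts as a hit.

How far has each forming bond come? In shares of change, H7-O8 has made 70% of its change in bond order, and C4-C2 has made 30% of its change in bond order.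

In short: a barrier of 37.3 kcal/mol above the separate reactants at B3LYP-D3/TZVP; H7-O8 further along than C4-C2 at the transition state.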